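The forecaster thought first of what stood on each side of the arrow. The drawn step is `O=c1o[cH:8][cH:3][c:6](-c2ccccc2)[cH:1]1.Cl[C:7]#[CH:4]>>O=C1O[C@H:8]2[CH:3]=[C:6](c3ccccc3)[C@@H:1]1[C:7](Cl)=[CH:4]2`. The step drawn here, read from left to right, is a Diels-Alder reaction of a 2-pyrone with an alkyne. Partner A is `O=c1[cH:1][c:6](-c2ccccc2)[cH:3][cH:8]o1`, which bears C1, C3, C6 and C8, and partner B is `[CH:4]#[C:7]Cl`, which bears C4 and C7.

What must change in the drawing? In partner A the ring oxygen stands on C8, the carbonyl carbon stands on C1 and the phenyl group stands on C6. In partner B the chlorine stands on C7, and C4 carries a hydrogen. Two new bonds must form, C1-C7 and C8-C4. As drawn, C6-C3 rises to a double bond, C1-C6 and C3-C8 drop to a single bond, and the triple bond C7-C4 becomes a double bond.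

What did the structures promise before any calculation? The forecaster mistakenly reasoned that the ring oxygen would make C8 the best donor end of the ring, when in fact that oxygen makes the far end, C1, the better donor. It reasoned that C4 would be the open end of the alkyne. It expected C8-C4 to be the shorter and further advanced bond at the transition state. It expected C1-C7 to trail because of the chlorine, the phenyl group and the carbonyl nearby. The forecaster judged the transition state to be central. The forecaster reasoned that the alkyne was poorly activated and that the ring had stabilization to give up. It expected the cost of bringing two molecules together to push the free-energy barrier up further.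

How long are the forming bonds in the calculation? The optimised transition state has C1-C7 at 2.29 Å at the transition state. The forecast of 2.36 Å for C1-C7 is 0.07 Å longer than the calculated value and counts as a hit. The other forming bond stands in the same structure, with C8-C4 at 2.23 Å. The forecast of 2.20 Å for C8-C4 is 0.03 Å shorter than the calculated value and counts as a hit. C8-C4 at the transition state, 2.23 Å, is shorter than C1-C7, 2.29 Å. For scale, the path closes on C1-C7 at 1.52 Å at the product end of the path and C8-C4 at 1.52 Å.

How far has the bonding itself moved at that point? By bond order is meant the Wiberg bond order in the IAO basis, by charge the IAO charge, at B3LYP-D3(BJ)/def2-SVP. The two new contacts carry a bond order of 0.29 for C1-C7 at the transition state and a bond order of 0.32 for C8-C4. C1-C7 stands at 30% of its change in bond order, and C8-C4 stands at 32% of its change in bond order. The two forming bonds have made 31% of their change in bond order on average. At the transition state, C8-C4 and C1-C7 are about equally far along. The bonds within partner A show a bond order of 1.38 for C6-C3 at the transition state, a bond order of 1.37 for C1-C6 and a bond order of 1.40 for C3-C8. Partner B holds a bond order of 2.44 for C7-C4. Along the path the bonds change in one stage. As to the position of the transition state on that path, the blind forecast that the transition state would be central does not hold: this is an early transition state.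

Which way do the electrons go? Partner A has the HOMO of partner A at -6.5 eV at B3LYP-D3(BJ)/def2-SVP and the LUMO of partner A at -2.1 eV at B3LYP-D3(BJ)/def2-SVP. Partner B has the HOMO of partner B at -7.5 eV at B3LYP-D3(BJ)/def2-SVP and the LUMO of partner B at 0.9 eV at B3LYP-D3(BJ)/def2-SVP. The gap from the HOMO of partner B to the LUMO of partner A at B3LYP-D3(BJ)/def2-SVP, 5.4 eV, is smaller than the gap from the HOMO of partner A to the LUMO of partner B at B3LYP-D3(BJ)/def2-SVP, 7.5 eV. At the saddle point, partner A has given up 0.06 e of charge at the transition state, and partner B has taken up 0.06 e of charge at the transition state.

What remains is the price of the step. Energies are given in free energy (harmonic, 1 atm) at ωB97M-V/def2-TZVP//B3LYP-D3(BJ)/def2-SVP in the gas phase, unless something else is named, and a barrier is counted from the separated molecules. Reshaping each partner has its cost, and the electronic distortion energy of partner B at B3LYP-D3(BJ)/def2-SVP in the gas phase, 15.6 kcal/mol, is smaller than that of partner A, 16.8 kcal/mol. Set against this stands an electronic interaction energy of -12.9 kcal/mol between the two distorted partners at the transition state at B3LYP-D3(BJ)/def2-SVP in the gas phase. The 16.8 kcal/mol of electronic energy to distort partner A, the 15.6 kcal/mol of electronic energy to distort partner B and the electronic interaction energy of -12.9 kcal/mol between them add up to the barrier of 19.5 kcal/mol in electronic energy above the separated molecules at B3LYP-D3(BJ)/def2-SVP in the gas phase. The balance of the whole step is a reaction energy of -29.7 kcal/mol in free energy (harmonic, 1 atm) between the separate, relaxed molecules of the two sides at ωB97M-V/def2-TZVP//B3LYP-D3(BJ)/def2-SVP in the gas phase.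

How high is the climb in free energy? The calculation arrives at a barrier in free energy (harmonic, 1 atm) above the separated molecules at ωB97M-V/def2-TZVP//B3LYP-D3(BJ)/def2-SVP in the gas phase that comes to 35.7 kcal/mol. The blind forecast of 36.0 kcal/mol for the barrier in free energy (harmonic, 1 atm) above the separated molecules at ωB97M-V/def2-TZVP//B3LYP-D3(BJ)/def2-SVP in the gas phase lies 0.3 kcal/mol over the calculated value and counts as a hit.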